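`O=[C:6]([CH:8]=[N+:4]=[N-:2])[CH2:7]C1OCCO1>>[N:2]#[N:4].O=[C:6]=[CH:8][CH2:7]C1OCCO1`

`COC(=O)O[CH2:7][C:6](=O)[CH:8]=[N+:4]=[N-:2]>>COC(=O)O[CH2:7][CH:8]=[C:6]=O.[N:4]#[N:2]`

Taken from left to right as drawn, the one reaction is a Wolff rearrangement and so is the other.

Same core in both members: the left-hand side is one diazo ketone, with carbonyl carbon C6 bonded to the methylene carbon C7 and to the diazo carbon C8, and C8 carrying the chain N4 and N2. The right-hand side is two molecules, a ketene and free dinitrogen. New on the right: the bond C7-C8. Gone: C7-C6 and C8-N4. Also worth noting, C6-C8 is drawn single on the left and double on the right, and N4-N2 is drawn double on the left and triple on the right. So the ketene chain runs from C7 through C8 to C6.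

The one changed group is the substituent on C7. In the 1,3-dioxolan-2-yl member it is a five-membered ring holding two oxygens, attached to C7 through the ring carbon between those oxygens. In the methoxycarbonyloxy member it is a carbonate unit, attached to C7 through an oxygen, with a methyl on its other single-bonded oxygen. On each side the group sits directly on C7, an atom whose bonds change, and on the right-hand side it belongs to the ketene.

Both reaction energies are defined alike: the difference between the separate, relaxed molecules of the two sides, with the left-hand side subtracted; which member has the lower, that is the more negative, reaction energy is said only for differences above 1.0 kcal/mol; neither the kind of energy nor the level changes: each number is an electronic reaction energy at B3LYP-D3(BJ)/def2-SVP; the same structures, those optimised in the gas phase, are used in both media.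

The 1,3-dioxolan-2-yl member's reaction energy in the gas phase amounts to -23.7 kcal/mol, the methoxycarbonyloxy member's to -25.0 kcal/mol; the difference comes to 1.3 kcal/mol, and the lower value belongs to the methoxycarbonyloxy member.

In a conductor-like polarizable continuum model of acetonitrile the 1,3-dioxolan-2-yl member shows a reaction energy of -20.9 kcal/mol, the methoxycarbonyloxy member one of -22.5 kcal/mol, so that the methoxycarbonyloxy member lies 1.6 kcal/mol lower.

The methoxycarbonyloxy member's reaction energy less the 1,3-dioxolan-2-yl member's equals the energy of an exchange on paper, in which the methoxycarbonyloxy member's reaction runs forwards and the 1,3-dioxolan-2-yl member's backwards.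

The 1,3-dioxolan-2-yl member's reaction energy shifts by +2.8 kcal/mol between the gas phase and the conductor-like model of acetonitrile; the methoxycarbonyloxy member's shifts by +2.5 kcal/mol; that takes the difference from -1.3 kcal/mol to -1.6 kcal/mol: a change of 0.3 kcal/mol.

From 108 reactions of this class 135 pairs were formed and counted: a reaction energy shifts by 2.5 kcal/mol in the median, a difference by 0.6 kcal/mol (sizes only); eight in ten differences change by 1.0 kcal/mol at most; of 63 pairs with a lower member in the gas phase, that member is still the lower in the conductor-like model of acetonitrile in 50, the other one in none, and the call is too close in 13; that count includes this pair.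

For a pair of the class that was not counted, estimate the difference in the conductor-like model of acetonitrile by the one in the gas phase; eight times out of ten the two lie within 1.0 kcal/mol; in 50 of the 63 ranked pairs the lower member stays the same; single reaction energies are shifted at least twice as much, 2.5 kcal/mol against 0.6 kcal/mol in the median; the counts compare one setting with the other and give no verdict on the continuum model.

This pair: a change of 0.3 kcal/mol in the difference, within the 1.0 kcal/mol that covers eight pairs in ten; in the gas phase as in the conductor-like model of acetonitrile, the lower reaction energy belongs to the methoxycarbonyloxy member.

How often such an estimate holds was counted on some computed cases of the class; for further cases it may hold less often.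

With the geometries unchanged, a better level, ωB97M-V/def2-TZVP, gives gas-phase reaction energies of -35.3 kcal/mol for the 1,3-dioxolan-2-yl member and -36.3 kcal/mol for the methoxycarbonyloxy member.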